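In `CC(=O)[C:8]1=[C:9](C)[CH2:5][O:1][C:4](=O)[CH2:6]1>>CC(=O)[C:8]([C:9](C)=[CH2:5])=[CH2:6].O=[C:4]=[O:1]`, two bonds have to go: C6-C4 breaks and C5-O1 breaks. No new pair of atoms gets joined, and the rest of the change is a reshuffling of bond order. C6-C8 rises to a double bond, C9-C5 rises to a double bond, O1-C4 rises to a double bond, and C8-C9 drops to a single bond. The ring of `CC(=O)[C:8]1=[C:9](C)[CH2:5][O:1][C:4](=O)[CH2:6]1` has six atoms, with the acetyl group on C8, a methyl group on C9 and the ring carbonyl on C4. It comes apart into the diene `C=C(C)C(=C)C(C)=O` and carbon dioxide, `O=C=O`.

As drawn, from left to right, this step is a retro-hetero-Diels-Alder loss of carbon dioxide from a 3,6-dihydro-2-pyranone to a diene.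

Before I plan around this step, I want to know how high it is. But which number do I mean when I ask that? How far does it move once the vibrations enter, and how far when I swap the method and keep the structures?

In what comes, energies are given in electronic energy at ωB97M-V/def2-TZVP//B3LYP-D3(BJ)/def2-SVP in the gas phase, unless something else is named, and a barrier is counted from the reactant at its lowest located minimum. For this step the calculation gives a barrier in electronic energy above the reactant at its lowest located minimum at ωB97M-V/def2-TZVP//B3LYP-D3(BJ)/def2-SVP in the gas phase that comes to 47.6 kcal/mol.

That is the bare number, so now I go through the corrections one at a time. The vibrations come in with a barrier in electronic energy with zero-point energy above the reactant at its lowest located minimum at ωB97M-V/def2-TZVP//B3LYP-D3(BJ)/def2-SVP in the gas phase that comes to 45.4 kcal/mol. The next entry is a barrier in enthalpy above the reactant at its lowest located minimum at ωB97M-V/def2-TZVP//B3LYP-D3(BJ)/def2-SVP in the gas phase that comes to 45.3 kcal/mol. After that stands a barrier in free energy (harmonic, 1 atm) above the reactant at its lowest located minimum at ωB97M-V/def2-TZVP//B3LYP-D3(BJ)/def2-SVP in the gas phase that comes to 46.1 kcal/mol.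

The soft vibrations can also be handled another way. The treatment of low modes after Grimme gives each vibration an entropy between that of a harmonic oscillator and that of a free rotor, closer to the rotor the softer the vibration, while zero-point energy and enthalpy stay harmonic. Handled this way, the step shows a barrier in free energy (low modes after Grimme, 1 atm) above the reactant at its lowest located minimum at ωB97M-V/def2-TZVP//B3LYP-D3(BJ)/def2-SVP in the gas phase that comes to 45.7 kcal/mol.

The last thing to change is the standard state. The change gives a barrier in free energy (harmonic, 1 M) above the reactant at its lowest located minimum at ωB97M-V/def2-TZVP//B3LYP-D3(BJ)/def2-SVP in the gas phase that comes to 46.1 kcal/mol. Applied to the other treatment, it gives a barrier in free energy (low modes after Grimme, 1 M) above the reactant at its lowest located minimum at ωB97M-V/def2-TZVP//B3LYP-D3(BJ)/def2-SVP in the gas phase that comes to 45.7 kcal/mol.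

Now I leave the structures alone and swap the method. With the saddle point and the minima on both sides kept as optimised at B3LYP-D3(BJ)/def2-SVP, the barrier in electronic energy above the reactant at its lowest located minimum in the gas phase comes to 42.1 kcal/mol at B3LYP-D3(BJ)/def2-SVP, 48.0 kcal/mol at M06-2X/6-311+G(d,p), 45.8 kcal/mol at ωB97X-D/6-311+G(d,p), 46.9 kcal/mol at ωB97X-D/def2-TZVP and 47.6 kcal/mol at ωB97M-V/def2-TZVP.

How far does each method sit from the one that made the geometries? Going from B3LYP-D3(BJ)/def2-SVP to ωB97X-D/6-311+G(d,p)//B3LYP-D3(BJ)/def2-SVP, in electronic energy in the gas phase, raises the barrier, counted from the reactant at its lowest located minimum, by 3.7 kcal/mol. With the other basis set, going from B3LYP-D3(BJ)/def2-SVP to ωB97X-D/def2-TZVP//B3LYP-D3(BJ)/def2-SVP, in electronic energy in the gas phase, raises the barrier, counted from the reactant at its lowest located minimum, by 4.8 kcal/mol. The remaining functional stands apart in name, and for it, going from B3LYP-D3(BJ)/def2-SVP to M06-2X/6-311+G(d,p)//B3LYP-D3(BJ)/def2-SVP, in electronic energy in the gas phase, raises the barrier, counted from the reactant at its lowest located minimum, by 5.9 kcal/mol.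

Where does the step lead, once the diene and carbon dioxide are formed? The method behind the geometries gives a 1.2 kcal/mol reaction energy in electronic energy between the minima at the two ends of the path at B3LYP-D3(BJ)/def2-SVP in the gas phase. Beside it stands a 0.5 kcal/mol reaction energy in electronic energy between the minima at the two ends of the path at ωB97M-V/def2-TZVP//B3LYP-D3(BJ)/def2-SVP in the gas phase.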